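The bond that has to be made in `C[C:9](/[CH:8]=[C:6](/C(=O)C(F)(F)F)[CH:3]=[CH2:5])=[C:1]=O>>C[C:9]1=[CH:8][C:6](C(=O)C(F)(F)F)=[CH:3][CH2:5][C:1]1=O` is C1-C5; every other change is one of bond order along the chain. As drawn, from left to right, this step is a six-electron ring closure of a dienylketene to a cyclohexa-2,4-dienone. The reactant `[CH2:5]=[CH:3]/[C:6](=[CH:8]\[C:9](C)=[C:1]=O)C(=O)C(F)(F)F` is an open chain of six carbons, running C1, C9, C8, C6, C3, C5. C1 is the ketene carbon, double-bonded both to its oxygen and to C9, and C9 carries a methyl group. C8 bears one hydrogen, is single-bonded to C9 and is double-bonded to C6. C6 carries the trifluoroacetyl group and is single-bonded to C3. C3 bears one hydrogen and is double-bonded to C5, a terminal methylene carbon with two hydrogens. The two ends of the chain, C1 and C5, are the atoms that join. C1-C5 forms, and in the same step C1-C9 drops to a single bond, C9-C8 rises to a double bond, C8-C6 drops to a single bond, C6-C3 rises to a double bond, and C3-C5 drops to a single bond. The product `C[C:9]1=[CH:8][C:6](C(=O)C(F)(F)F)=[CH:3][CH2:5][C:1]1=O` holds a new six-membered carbon ring, in which C1 is a ketone carbon bonded to the methylene carbon C5. The two barriers are taken from the minimum at the reactant end of the path; one level serves throughout, B3LYP-D3(BJ)/def2-SVP, for geometries and harmonic frequencies too; free energies are for an ideal gas at 1 atm, 298.15 K; in this class one molecule passes through the saddle point. The Gibbs free energy of activation is the electronic barrier plus the changes in zero-point energy and thermal enthalpy, plus the entropy term, which is minus the temperature times the change in entropy. This step's barrier is 4.7 kcal/mol in electronic energy and 5.2 kcal/mol in free energy: a correction of +0.5 kcal/mol. Taken alone the entropy term amounts to +1.5 kcal/mol; with one molecule, translation is kept and rotation nearly so, and what changes is vibration. 66 steps counted for the class: a median correction of +1.0 kcal/mol, four in five between +0.6 kcal/mol and +1.3 kcal/mol; this step's correction lies under that range. On a further step of the class add 1.0 kcal/mol to the electronic barrier and keep a margin of 0.4 kcal/mol: that held in at least four of five counted steps. 4.7 kcal/mol plus 1.0 kcal/mol makes 5.7 kcal/mol; computed: 5.2 kcal/mol; the gap, 0.5 kcal/mol, lies outside the margin.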